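I have one step in front of me: `C[S:1]C(F)(F)F.N#Cc1cccc([C:8](=[O:6])[O:7][OH:4])c1>>C[S@:1](C(F)(F)F)=[O:4].N#Cc1cccc([C:8]([OH:6])=[O:7])c1`.

The forecaster pictured one cyclic event in which S1 would push in on O4. That arrangement should let H4 reach O6 during the same event. The forecaster reasoned that the trifluoromethyl group on S1 would make the sulfur lone pair much less available than in an ordinary dialkyl sulfide. It reasoned that this would raise the barrier substantially. The cyano group on the ring was thought to make the leaving group better and O4 more electrophilic, which should partly compensate. It expected the loss of translational and rotational freedom to add to the free energy barrier. The forecaster inferred a single free energy barrier from these pulls. It expected O4-O7 to be stretched at the transition state. It expected S1-O4 to be shorter there than for an unactivated sulfide. The forecaster concluded that the transition state would be central.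

That closes the forecast. Now I turn to the calculation and take one item at a time.

The step drawn here, read from left to right, is an oxidation of a sulfide or thiophene at sulfur by a peracid.

Partner A is `C[S:1]C(F)(F)F`, which bears S1, and partner B is `N#Cc1cccc([C:8](=[O:6])[O:7][OH:4])c1`, which bears H4, O4, O6, O7 and C8.

I begin with the bond that has to give way. The calculation starts the path with O4-O7 measuring 1.42 Å at the reactant end of the path. I go straight to the saddle point and find O4-O7 measuring 1.87 Å at the transition state. The forecast of 1.88 Å for O4-O7 is 0.01 Å longer than the calculated value and counts as a hit.

Now I look at the sulfur and the oxygen that it receives. The optimised structure has S1-O4 measuring 2.06 Å. The forecast of 2.08 Å for S1-O4 is 0.02 Å longer than the calculated value and counts as a hit. The path ends with S1-O4 measuring 1.52 Å at the product end of the path.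

I move on to the proton. It begins with O4-H4 measuring 0.99 Å at the reactant end of the path. At the saddle point, O4-H4 at the transition state, 1.02 Å, is shorter than H4-O6, 1.61 Å. It comes to rest with H4-O6 measuring 1.00 Å at the product end of the path.

Distances alone leave me short of a gauge for each bond, so I add one. The bond orders are of Wiberg's kind, in the IAO basis, at B3LYP-D3(BJ)/def2-SVP. The two heavy-atom bonds show an S1-O4 bond order of 0.50 at the transition state and an O4-O7 bond order of 0.46. The two bonds to the proton show an O4-H4 bond order of 0.70 and an H4-O6 bond order of 0.16. In the acid group I read an O7-C8 bond order of 1.33 and a C8-O6 bond order of 1.54.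

Each of the four bonds can now be placed on its own scale. S1-O4 has made 43% of its change in bond order. O4-O7 has made 53% of its change in bond order. O4-H4 has made 12% of its change in bond order. H4-O6 has made 15% of its change in bond order. On average the four forming and breaking bonds stand at 31% of their change in bond order. The blind forecast that the transition state would be central does not hold: the saddle point is early.

I settle the sequence next. The path runs in one stage. Along the path O4-H4 lags behind S1-O4. Along the path O4-H4 lags behind O4-O7. Along the path H4-O6 and O4-H4 change together.

Before the energies I line up the frontier orbitals of the two partners. I find the HOMO of partner A at -7.1 eV at B3LYP-D3(BJ)/def2-SVP and the LUMO of partner B at -2.5 eV at B3LYP-D3(BJ)/def2-SVP. The gap from the HOMO of partner A to the LUMO of partner B at B3LYP-D3(BJ)/def2-SVP, 4.6 eV, is smaller than the gap from the HOMO of partner B to the LUMO of partner A at B3LYP-D3(BJ)/def2-SVP, 8.3 eV.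

Now I am ready for the energies, and I fix the convention. The level is PBE0-D3(BJ)/def2-SVP//B3LYP-D3(BJ)/def2-SVP in the gas phase and the energies are given in free energy (harmonic, 1 atm), unless something else is named; a barrier is counted from the separated molecules.

I split the climb into the price of reshaping each partner and the return from their contact. The 1.2 kcal/mol of electronic energy to distort partner A, the 30.6 kcal/mol of electronic energy to distort partner B and the electronic interaction energy of -21.8 kcal/mol between them add up to the barrier of 10.0 kcal/mol in electronic energy above the separated molecules at B3LYP-D3(BJ)/def2-SVP in the gas phase.

I make one side check here. Going from the gas phase to a conductor-like polarizable continuum model of acetonitrile at B3LYP-D3(BJ)/def2-SVP, in electronic energy, lowers the barrier, counted from the separated molecules, by 2.9 kcal/mol. Going from the gas phase to the SMD (solvation model based on density) continuum model of acetonitrile at B3LYP-D3(BJ)/def2-SVP, in electronic energy, moves the barrier, counted from the separated molecules, by 0.8 kcal/mol, which counts as about the same.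

The two ends of the step come next, and the calculation gives a reaction energy of -25.0 kcal/mol in free energy (harmonic, 1 atm) between the separate, relaxed molecules of the two sides at PBE0-D3(BJ)/def2-SVP//B3LYP-D3(BJ)/def2-SVP in the gas phase.

One question remains for me, and that is the height of the climb. The barrier in free energy (harmonic, 1 atm) above the separated molecules in the gas phase, always with the saddle point and the minima on both sides as optimised at B3LYP-D3(BJ)/def2-SVP, comes to 20.7 kcal/mol at B3LYP-D3(BJ)/def2-SVP, 23.5 kcal/mol at B3LYP/6-31G(d), 23.8 kcal/mol at PBE0-D3(BJ)/def2-TZVP, 29.3 kcal/mol at ωB97X-D/6-311+G(d,p) and 23.8 kcal/mol at PBE0-D3(BJ)/def2-SVP. The blind forecast of 27.0 kcal/mol for the barrier in free energy (harmonic, 1 atm) above the separated molecules at PBE0-D3(BJ)/def2-SVP//B3LYP-D3(BJ)/def2-SVP in the gas phase lies 3.2 kcal/mol over the calculated value. A basis as small as def2-SVP describes oxidised sulfur poorly. For steps of this kind the more reliable ωB97M-V/def2-TZVP puts the reaction energy about 12 kcal/mol lower than PBE0-D3(BJ)/def2-SVP does, which would make it about -37 kcal/mol in free energy for this step.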